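I begin at the bond that turns: a carbonyl carbon joined to a nitrogen that carries one hydrogen and one aromatic ring. In each the step is a turn about the bond from carbon to nitrogen in an N-aryl amide. I have three drawings to read, each built around that same unit. The origin of energies and coordinates is a neural network potential, OrbMol v2.

First I take `[O:4]=[C:3]([NH:5][c:2]1c(cccc1Cl)Cl)[C:6]1=C(C)N2CCN=C2S1`, molecule A. Its C3 hangs on C6, a ring carbon next to sulfur in a fused pair of rings. Its N5 carries a benzene ring, and chlorine sits on both ring atoms beside C2. The side of O4 of molecule A is held by C2 in the first minimum and by H5 in the second minimum.

Then I take `c1(C(N2CCN(CC2)[C@H](c2ccccc2)[C:7](=[O:9])[NH:8][c:11]2ccc(OCC(F)(F)F)nc2)=O)cc(F)cnc1Cl`, molecule B. Its C7 hangs on a stereocentre that carries a phenyl group and a piperazine nitrogen. Its N8 carries a pyridine ring with a trifluoroethoxy group. C11 and H8 of molecule B trade places: C11 is on the side of O9 in the first minimum, H8 in the second minimum.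

Last I take `c1(Br)cc(C(=O)N[C@@H]2Cc3s[c:14]([NH:13][C:17]([C:16](=O)[OH:12])=[O:15])nc3CC2)[nH]c1Br`, molecule C. Its C17 is bonded to C16, the carbon of a carboxylic acid whose hydroxyl oxygen is O12. Its N13 sits on C14, a thiazole carbon between sulfur and nitrogen, and that ring is fused to a carbocycle holding a dibromopyrrole amide. The side of O15 of molecule C is held by C14 in the first minimum and by H13 in the second minimum. H13···O12 of molecule C moves from 2.2 Å through 3.9 Å in the transition structure to 4.2 Å.

How do the three barriers rank? Gas-phase electronic energy is meant, measured from the starting minimum. I start with a barrier of 10.7 kcal/mol for molecule A. Each barrier comes from one starting conformer only. In the first minimum C3-N5 of molecule A is 1.39 Å, at the saddle point 1.45 Å, in the second minimum 1.38 Å. C6-C3 of molecule A turns as well on the way, and a turn about N5-C2 of molecule A comes with the motion. The second minimum of molecule A sits 1.2 kcal/mol above the first.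

Next I write down a saddle point 16.2 kcal/mol above the start for molecule B. C7-N8 of molecule B goes from 1.36 Å in the first minimum to 1.44 Å at the saddle and to 1.38 Å in the second minimum. The group joined through N8-C11 of molecule B turns as well. The second minimum of molecule B sits 3.5 kcal/mol above the first.

Then I reach a climb of 21.5 kcal/mol to the saddle point for molecule C. At the transition state C17-N13 of molecule C comes to 1.44 Å; it is 1.36 Å in the first minimum and 1.36 Å in the second minimum. C16-C17 of molecule C turns as well on the way, and N13-C14 of molecule C turns as well on the way. The step of molecule C ends 6.9 kcal/mol above its start.

I line up the three numbers. From the lowest barrier to the highest the order is molecule A, molecule B, molecule C. I glance back at the rest of each drawing: the fused rings, the piperazine, the dibromopyrrole. The molecules differ in more than the groups next to the axis. I add a note on the search. A single saddle point was located for each molecule, and others may exist. I also note where the energies come from. The potential imitates ωB97M-V with def2-TZVPD.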